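Let us put both partners on the board and read what is drawn. The first is `CC=O`, labelled `C[CH:8]=[O:1]`: C8 carries a methyl group and a hydrogen, and it is doubly bonded to O1. The second is `N=C=O`, labelled `N=[C:3]=[O:7]`: C3 stands between an imino nitrogen and O7, with a double bond to each. The product is `C[CH:8]1[O:7][C:3](=N)[O:1]1`, a ring of four atoms made of C8, O7, C3 and O1. The nitrogen stays outside that ring and keeps its double bond to C3.

Four bonds are involved. C8-O7 forms. O1-C3 forms. C8-O1 drops to a single bond. C3-O7 drops to a single bond. The reacting atoms at the transition state make up the same ring of four.

What would one say from the drawing alone? The forecaster reasoned that C3 is the electrophilic centre and that the lone pairs on O1 would attack it. It reasoned that O7 would then take up negative character, with the nitrogen expected to share that charge. The forecaster thought that the methyl group would steady positive character on C8, so that O7 should close onto C8 afterwards. The forecaster pictured a single saddle point with a path in two stages. It reasoned that two strong double bonds are given up for a small ring, so that the transition state should be late. On the same reasoning, the climb was expected to be high for an uncatalysed reaction of neutral molecules.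

Now we walk the path, and we need two conventions. On the energies, energies are given in electronic energy at B3LYP-D3(BJ)/def2-SVP in the gas phase, unless something else is named, and a barrier is counted from the complex of the two partners. On the bonds, bond orders are Wiberg bond orders in the IAO basis and charges are IAO charges.

We begin at the reactant end and look at the two contacts across the ring. 3% into the stretch of the path in which the bonds change, the electronic energy at B3LYP-D3(BJ)/def2-SVP in the gas phase stands at 23.9 kcal/mol above the complex of the two partners; C8-O7 is 2.17 Å long (bond order 0.06), O1-C3 is 2.18 Å long (0.05).

Where does the top of the path lie? The calculation puts it here: the transition state comes at 51% of the stretch of the path in which the bonds change. On that position, the blind forecast that the transition state would be late does not hold: judged by how far the bond changes have come, the transition state is central.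

How high is it there? For the saddle point the calculation gives a barrier of 50.3 kcal/mol in electronic energy above the complex of the two partners at B3LYP-D3(BJ)/def2-SVP in the gas phase. Beside it stands a barrier of 47.8 kcal/mol in electronic energy above the complex of the two partners at ωB97M-V/def2-TZVP//B3LYP-D3(BJ)/def2-SVP in the gas phase. On the height, the blind forecast of 38.0 kcal/mol for the barrier in electronic energy above the complex of the two partners at B3LYP-D3(BJ)/def2-SVP in the gas phase came out 12.3 kcal/mol too low.

Next we cross to the product side and look at the same two contacts again. 74% into the stretch of the path in which the bonds change, the electronic energy at B3LYP-D3(BJ)/def2-SVP in the gas phase stands at 39.5 kcal/mol above the complex of the two partners; C8-O7 is 1.70 Å long (bond order 0.69), O1-C3 is 1.61 Å long (0.72).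

Do the two new bonds come in turn? According to the calculation, C8-O7 reaches half of its change at 57% of the stretch of the path in which the bonds change, and O1-C3 reaches half of its change at 58% of that stretch. On the sequence, the blind forecast that O1-C3 would change before C8-O7 along the path does not hold: along the path C8-O7 and O1-C3 change together. On the shape of the path, the forecast that the path would run in two stages does not hold: the path has a single stage.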